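`C[O:5]/[C:7](C)=[C:4](/N)[C:9]#N`

What does the barrier of this fragmentation come to, and what margin should I keep for a further step of its kind?

The ring of atoms in which the bonds change is the four-membered one at the saddle point, made of O5, C7, C4 and C9, and it belongs to this reaction: `C[O:5]/[C:7](C)=[C:4](/N)[C:9]#N>>C[O:5][C:9]#N.C[C:7]#[C:4]N`. A carbon-oxygen bond forms, a carbon-carbon bond breaks, a carbon-oxygen bond breaks and a carbon-carbon double bond becomes a triple bond: this step and the other members of its class, steps that start from one molecule, taken from a public data set and computed anew, share this pattern of bonds. Membership goes by the changing bonds and by which of them share an atom, not by what else the molecule bears; the largest member has 10 non-hydrogen atoms.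

Start with the reactant, `C[O:5]/[C:7](C)=[C:4](/N)[C:9]#N`, a single open-chain molecule: an alkene with four substituents and no hydrogen on either alkene carbon. Its double bond joins C7 to C4. C7 bears a methyl group and the methoxy oxygen O5, whose other neighbour is a methyl carbon. C4 bears an amino group and C9, the carbon of a cyano group. The four reacting atoms make an open chain in the reactant, running from O5 through C7 and C4 to C9, with O5 and C9 at its ends.

O5-C9 forms and joins those two ends. C4-C9 breaks and C7-O5 breaks, so the molecule comes apart into two fragments. One is methyl cyanate, `C[O:5][C:9]#N`, in which C9 now bears the methoxy oxygen. The other is `C[C:7]#[C:4]N`, in which C7-C4 is a triple bond, with the methyl group on C7 and the amino group on C4.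

B3LYP-D3(BJ)/def2-SVP for energies, geometries and harmonic frequencies alike, an ideal gas at 298.15 K and 1 atm; in this class one molecule passes through the saddle point, and barriers count from the minimum at the reactant end of the path. To reach a free energy of activation the electronic barrier is corrected for zero-point energy, for thermal enthalpy and, through minus the temperature times its change, for entropy. In electronic energy the barrier is 79.0 kcal/mol, in free energy 77.5 kcal/mol: this step's correction comes to -1.5 kcal/mol. Among 78 steps of this class the correction runs from -4.5 kcal/mol to -2.0 kcal/mol in four cases of five, with -3.0 kcal/mol as its median; the step told here lies over that range. A margin of 1.5 kcal/mol around the electronic barrier less 3.0 kcal/mol took in at least four in five of these steps: keep it for a further step. What the median correction gives here, 76.0 kcal/mol, misses the computed 77.5 kcal/mol by 1.5 kcal/mol: inside the margin; the margin is the longer of that range's two sides from the median, so a step beyond the end nearer the median can still lie inside it.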